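`FC(F)(F)c1cccc([CH2:9]/[CH:1]=[CH:7]\[CH:8]=[CH2:6])c1`

Start with what the drawing shows. C9 is a methylene carbon that carries an aryl ring, and that ring has a trifluoromethyl group in the meta position. C9 is also joined to C1, the start of a diene chain that runs C1, C7, C8, C6. C6 is the methylene end of that chain, with no group on it. The reaction as drawn is `FC(F)(F)c1cccc([CH2:9]/[CH:1]=[CH:7]\[CH:8]=[CH2:6])c1>>FC(F)(F)c1cccc(/[CH:9]=[CH:1]\[CH:7]=[CH:8]/[CH3:6])c1`.

As drawn, from left to right, this step is a [1,5]-sigmatropic hydrogen shift.

The H9-C9 bond breaks and the H9-C6 bond forms. C9-C1 rises to a double bond, C7-C8 rises to a double bond, C1-C7 drops to a single bond and C8-C6 drops to a single bond. In the product C9 carries the ring on its double bond to C1, and C6 is a methyl group.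

The forecaster reasoned that the cyclic path of the moving hydrogen would govern the barrier. It reasoned that the aryl ring should spread the radical-like character at C9 and so bring the barrier somewhat below that of the unsubstituted parent. The forecaster judged that the trifluoromethyl group would matter little for a nonpolar hydrogen transfer. For the energy of the step, the forecaster expected a gain from putting the ring in conjugation with the diene. It expected a further gain from turning a terminal alkene into an internal one. The forecaster thought that twisting in the product diene should give back part of the conjugation gain. It concluded that the step would run moderately downhill.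

Now for the numbers. The setting, unless another is named: electronic energy, ωB97M-V/def2-TZVP//B3LYP-D3(BJ)/def2-SVP, the gas phase, with a barrier measured from the reactant at its lowest located minimum.

The calculation gives this step a barrier of 37.8 kcal/mol above the reactant at its lowest located minimum, in electronic energy at ωB97M-V/def2-TZVP//B3LYP-D3(BJ)/def2-SVP in the gas phase. The blind forecast of 33.0 kcal/mol for the barrier in electronic energy above the reactant at its lowest located minimum at ωB97M-V/def2-TZVP//B3LYP-D3(BJ)/def2-SVP in the gas phase proved 4.8 kcal/mol too low.

The count can also begin where the path itself begins, and that gives a barrier of 35.7 kcal/mol above the minimum at the reactant end of the path, in electronic energy at ωB97M-V/def2-TZVP//B3LYP-D3(BJ)/def2-SVP in the gas phase.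

Next comes the choice of method. Across the methods, on the geometries optimised at B3LYP-D3(BJ)/def2-SVP, the saddle point's and those of the minima on both sides, the barrier in electronic energy above the reactant at its lowest located minimum in the gas phase comes to 33.4 kcal/mol at B3LYP-D3(BJ)/def2-SVP, 32.8 kcal/mol at PBE0-D3(BJ)/def2-TZVP, 35.7 kcal/mol at ωB97X-D/def2-SVP, 37.4 kcal/mol at ωB97X-D/def2-TZVP and 37.8 kcal/mol at ωB97M-V/def2-TZVP. Taking them one at a time, set against B3LYP-D3(BJ)/def2-SVP, PBE0-D3(BJ)/def2-TZVP//B3LYP-D3(BJ)/def2-SVP moves the barrier, counted from the reactant at its lowest located minimum, by 0.6 kcal/mol: the two values count as about the same; both barriers are in electronic energy in the gas phase. The second comparison runs the same way: set against B3LYP-D3(BJ)/def2-SVP, ωB97X-D/def2-SVP//B3LYP-D3(BJ)/def2-SVP raises the barrier, counted from the reactant at its lowest located minimum, by 2.3 kcal/mol; both barriers are in electronic energy in the gas phase. The third uses the same reference: set against B3LYP-D3(BJ)/def2-SVP, ωB97X-D/def2-TZVP//B3LYP-D3(BJ)/def2-SVP raises the barrier, counted from the reactant at its lowest located minimum, by 4.0 kcal/mol; both barriers are in electronic energy in the gas phase.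

Solvent comes last. For toluene, going from the gas phase to a conductor-like polarizable continuum model of toluene at B3LYP-D3(BJ)/def2-SVP, in electronic energy, moves the barrier, counted from the reactant at its lowest located minimum, by 0.4 kcal/mol: the two values count as about the same. The second model of toluene behaves this way: going from the gas phase to the SMD (solvation model based on density) continuum model of toluene at B3LYP-D3(BJ)/def2-SVP, in electronic energy, moves the barrier, counted from the reactant at its lowest located minimum, by 0.4 kcal/mol: the two values count as about the same. For acetonitrile, going from the gas phase to a conductor-like polarizable continuum model of acetonitrile at B3LYP-D3(BJ)/def2-SVP, in electronic energy, moves the barrier, counted from the reactant at its lowest located minimum, by 0.8 kcal/mol: the two values count as about the same. The second model of acetonitrile gives this: going from the gas phase to the SMD (solvation model based on density) continuum model of acetonitrile at B3LYP-D3(BJ)/def2-SVP, in electronic energy, moves the barrier, counted from the reactant at its lowest located minimum, by 0.8 kcal/mol: the two values count as about the same.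

That leaves where the step leads. The step has a reaction energy that comes to -2.4 kcal/mol between the reactant and the product, each at its lowest located minimum, in electronic energy at ωB97M-V/def2-TZVP//B3LYP-D3(BJ)/def2-SVP in the gas phase. The blind forecast of -5.0 kcal/mol for the reaction energy in electronic energy between the reactant and the product, each at its lowest located minimum at ωB97M-V/def2-TZVP//B3LYP-D3(BJ)/def2-SVP in the gas phase proved 2.6 kcal/mol too low. The path has a reaction energy that comes to -3.2 kcal/mol between the minima at the two ends of the path, in electronic energy at ωB97M-V/def2-TZVP//B3LYP-D3(BJ)/def2-SVP in the gas phase. The same path shows a reaction energy that comes to -5.1 kcal/mol between the minima at the two ends of the path, in electronic energy at B3LYP-D3(BJ)/def2-SVP in the gas phase.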